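`[Pd+:6]<-1(<-[P:3](C)(C)CC[P:4]1(C)C)[C@@H:5](C(=O)OC)[CH2:1]c1ccc(cc1)-c1sc(/C=C2\C(=O)NC(N2)=S)cc1`

Pd6 holds P3 and P4 of a chelate, and it holds C5, which carries a methyl ester. Beside C5 sits C1, with H1 and a benzene ring on it. The benzene ring leads on to a thiophene, and the thiophene carries an alkene link to a thiohydantoin ring. I set that far end aside. Here is the step.

`[Pd+:6]<-1(<-[P:3](C)(C)CC[P:4]1(C)C)[C@@H:5](C(=O)OC)[CH2:1]c1ccc(cc1)-c1sc(/C=C2\C(=O)NC(N2)=S)cc1>>[PdH+:6]<-1<-2(<-[CH:5](=[CH:1]2c2ccc(cc2)-c2sc(/C=C3/NC(=S)NC3=O)cc2)C(OC)=O)<-[P:3](C)(CC[P:4]1(C)C)C`

As drawn, the step is a beta-hydride elimination at cationic palladium. At the start Pd6 carries bis(dimethylphosphino)ethane. The energies and geometries were obtained with OrbMol v2, a neural network potential. What is the overall charge? The whole is a singly charged cation, taken without a counterion. Which atoms move? By the drawing, Pd6-H1 forms, and C1-H1 breaks; C1 joins Pd6 as part of the bound alkene. Does the start hide any contact? It is not drawn, but at the start H1 and C1 are already held by Pd6, an agostic contact. Which groups face each other across the metal? At the start C5 stands across Pd6 from P3, at the end the former H1 from P4; rearranged forms were not examined. How does the alkene finish? The bound alkene ends with its two groups on opposite sides of the double bond.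

Now I walk the three points, starting with the departing atom. C1-H1 is 1.20 Å in the reactant form and 1.72 Å at the transition state. Then I follow it onto the metal. Pd6-H1 passes from 1.59 Å in the transition structure to 1.57 Å in the product form. Next I check the carbons that stay. In the reactant form Pd6-C1 is 2.32 Å, at the saddle point 2.30 Å. Pd6-C5 goes from 2.06 Å in the reactant form to 2.16 Å at the saddle point and to 2.29 Å in the product form. I look along the backbone between them. C5-C1 measures 1.41 Å in the transition structure, against 1.49 Å in the reactant form and 1.37 Å in the product form. Then I turn to the chelate. At the transition state Pd6-P3 stands at 2.27 Å; it is 2.33 Å in the reactant form and 2.23 Å in the product form. Pd6-P4 is 2.26 Å in the reactant form, 2.33 Å at the transition state and 2.35 Å in the product form. One angle tracks the moving atom. The angle P3-Pd6-H1 goes from 89° in the transition structure to 78° in the product form.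

Energies come next, and I want their pedigree first. OrbMol v2 aims to copy ωB97M-V/def2-TZVPD, and a small network trained at this level on like steps corrected its electronic energies. What does the climb cost? Gas-phase electronic energy is meant, measured from the first minimum, except where stated. I get a climb of 4.8 kcal/mol in electronic energy to the saddle point and a barrier that comes to 3.9 kcal/mol in free energy (298 K, one atmosphere, low modes after Grimme). The path began from a single initial conformer. And the finish? The step ends 2.6 kcal/mol above its start in electronic energy. In free energy at 298 K the end lies at 2.4 kcal/mol against the start. The correction enters the electronic energy only, and the thermal terms are the potential's own. Zero-point energy is left out of the electronic energies, while a hydrogen moves in this step. One barrier of the step, forward or back, lies near the method's error. Where does all this sit? This is a single step of the cycle, from a complex treated as formed.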